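I start with the atoms that carry labels, one molecule at a time.

`Nc1n[nH:10][cH:4][cH:9]1>>NC1=N[NH+:10]=[C-:4][CH2:9]1` is the first reaction. The molecule on the left is a ring of five atoms: two nitrogens side by side and three carbons. An amino group hangs on the carbon next to the bare nitrogen. Now the labels. N10 is the ring nitrogen that bears a hydrogen. C4 is the ring carbon joined to N10, and it holds H4. C9 is the next ring carbon, with one hydrogen of its own, and it links C4 to the carbon with the amino group. H4 is the hydrogen that moves.

What changes here? C4-H4 breaks. C9-H4 forms. The hydrogen steps from one carbon to its neighbour. C4-C9 drops to a single bond. N10-C4 rises to a double bond. I check the right side. C9 now holds two hydrogens and is a saturated ring member. C4 holds none and is drawn with a negative formal charge. N10 keeps its hydrogen and is drawn with a positive formal charge. The amino group is untouched, and the ring stays closed. At the saddle point three of the four named atoms form a ring, and a bond that changes lies outside it. I commit to that picture and move on.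

`C[C@@H]1O[CH2:1][CH:13]=[CH:2][CH2:8]1>>C[C@@H]1O[CH:1]=[CH:13][CH:2]=[CH:8]1.[H][H]` is the second reaction. The starting molecule is a ring of six atoms, one oxygen and five carbons. A methyl group stands on the stereocentre, which is a carbon next to the oxygen. Again the labels. C1 is the carbon on the other side of the oxygen, and it holds H1 and one further hydrogen. C13 and C2 are the two carbons of the ring's double bond, C13 joined to C1 and C2 joined to C8. C8 is a methylene carbon between C2 and the carbon with the methyl group, and it holds H8.

What changes here? C1-H1 breaks. C8-H8 breaks. H8-H1 forms. Two hydrogens leave the two ends of a run of four carbons and join each other. C13-C1 rises to a double bond. C2-C13 drops to a single bond. C8-C2 rises to a double bond. I check the right side. The ring is still closed, with the oxygen, the methyl group and the stereocentre in place. It has two double bonds where it had one, with a single bond between them. Beside it stands dihydrogen, a molecule of its own. At the transition state the reacting atoms form a ring of six atoms.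

Now I hold the drawings next to each other. Alike: each starts from one ring that contains a heteroatom, each breaks a bond from carbon to hydrogen, and each ring survives. Unlike: in one drawing the hydrogen finds a new carbon in the same ring, and formal charges appear. In the other drawing the hydrogens find each other, and all atoms stay neutral. One ring holds two nitrogens and an amino group, the other an oxygen and a methyl group. The rings differ in size too. I put the count of molecules plainly: the second reaction turns one molecule into two, the first reaction one into one; in both a hydrogen is among the atoms whose bonds form or break.

How high is each barrier, and how does the number read in each kind of energy? I need the convention before any number.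

Each barrier is counted from the minimum at the reactant end of the path; all stand at ωB97M-V/def2-TZVP on geometries from B3LYP-D3(BJ)/def2-SVP in the gas phase. The frequencies at B3LYP-D3(BJ)/def2-SVP give the zero-point and thermal terms; the temperature is 298.15 K. The barrier of the first reaction, kind by kind, in kcal/mol: 65.1 (electronic energy), 62.0 (with zero-point energy), 61.9 (enthalpy), 62.1 (free energy, harmonic, 1 atm), 62.1 (free energy, low modes after Grimme, 1 M). The second reaction's barrier in kcal/mol: electronic energy 66.6; with zero-point energy 61.8; enthalpy 61.5; free energy (harmonic, 1 atm) 62.1; free energy (low modes after Grimme, 1 M) 62.1.

What does zero-point energy do to each? In the calculation, zero-point energy shifts the second reaction's barrier by -4.8 kcal/mol and the first reaction's by -3.1 kcal/mol; 1.7 kcal/mol lies between the two steps, and the lower one is the second reaction's. Next I ask about the step from enthalpy onward: from enthalpy to free energy (harmonic, 1 atm) the first reaction's barrier shifts by +0.2 kcal/mol and the second's by +0.6 kcal/mol: the two steps are about the same.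

Where does each zero-point step stand among reactions of its own sort? Among the 5,363 computed reactions in which one molecule stays one the zero-point step has a median of -2.2 kcal/mol and its first and last tenth at -3.9 kcal/mol and -0.9 kcal/mol: the first reaction's, -3.1 kcal/mol, lies between these two tenths. -4.8 kcal/mol is the second reaction's zero-point step; the 1,588 computed reactions in which one molecule ends as more have a median of -4.2 kcal/mol, with the first tenth at -6.1 kcal/mol and the last at -2.3 kcal/mol: it lies between the two tenths.

What does the change of standard state do? Moving the standard state from 1 atm to 1 M leaves both free-energy barriers as they are: in each reaction one species goes in and one saddle point comes out.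

Where do the two barriers stand against each other at the two ends of the list? Computed side by side, the second reaction's barrier is the higher by 1.5 kcal/mol in electronic energy; in free energy (low modes after Grimme, 1 M) nothing is left of the gap: the two are equal.

How common is this order of the zero-point steps among such pairs? As in 73 of 100 pairs of this kind, the reaction whose molecule ends as more has the lower zero-point step.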